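A: Read the structure `C/[CH:2]=[CH:9]\[CH:1](N)[CH:3]=O` as drawn. C1 carries the amino group and the formyl carbon C3, and it is joined to C9. C9 is double-bonded to C2, and C2 bears the methyl group.

B: And in `C[CH:2]([CH:3]=O)/[CH:9]=[CH:1]\N` the formyl group stands on C2, beside the methyl group.

A: Yes. C1-C3 breaks and C3-C2 forms, so the formyl group travels across the three-carbon chain. C9-C2 drops to a single bond, and C1-C9 rises to a double bond. The amino group stays on C1 and ends up on a double-bonded carbon.

B: Which atoms make up the reacting set at the saddle point?

A: C1, C9, C2 and C3. At the saddle point the reacting atoms form a ring of four atoms.

B: Then what is open is the height. How high is the barrier, and how much does the number depend on the level that is asked?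

A: The convention comes before any energy: unless something else is named, an energy here is an electronic energy at B3LYP-D3(BJ)/def2-SVP in the gas phase, and a barrier is counted from the minimum at the reactant end of the path. The saddle point and the minima on both sides were optimised at that level, and every other level is a single point on those structures.

B: Begin with the geometry's own level, then the same functional without the dispersion term, then the other functional with its own basis set.

A: In that order, keeping the structures of the saddle point and of the minima on both sides as B3LYP-D3(BJ)/def2-SVP gave them, the barrier in electronic energy above the minimum at the reactant end of the path in the gas phase is 48.4 kcal/mol at B3LYP-D3(BJ)/def2-SVP, 48.8 kcal/mol at B3LYP/def2-SVP and 51.5 kcal/mol at M06-2X/def2-TZVP.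

B: What about the reaction energy, level by level?

A: The geometry's own level yields a reaction energy of -5.2 kcal/mol in electronic energy between the minima at the two ends of the path at B3LYP-D3(BJ)/def2-SVP in the gas phase. Next stands a reaction energy of -5.0 kcal/mol in electronic energy between the minima at the two ends of the path at B3LYP/def2-SVP//B3LYP-D3(BJ)/def2-SVP in the gas phase. The third entry is a reaction energy of -4.5 kcal/mol in electronic energy between the minima at the two ends of the path at M06-2X/def2-TZVP//B3LYP-D3(BJ)/def2-SVP in the gas phase.

B: Now the shifts of the barrier. What does the dispersion term do?

A: For this saddle point, at B3LYP-D3(BJ)/def2-SVP, in electronic energy, the D3(BJ) dispersion term moves the barrier, counted from the minimum at the reactant end of the path, by 0.3 kcal/mol, which counts as about the same.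

B: And the third level against the geometry's own?

A: Set against B3LYP-D3(BJ)/def2-SVP, M06-2X/def2-TZVP//B3LYP-D3(BJ)/def2-SVP raises the barrier, counted from the minimum at the reactant end of the path, by 3.1 kcal/mol, both in electronic energy in the gas phase.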